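The bonds to be made and broken are read from `C/[CH:4]=[CH:9]\[NH2:3].N/[N:1]=[CH:5]\O>>[H]/[N:3]=[CH:9]/[CH:4](C)[CH:5](O)[NH:1]N`: C4-C5 forms, H3-N1 forms and N3-H3 breaks. In this step, as in every member of its class, a carbon-carbon bond forms, a hydrogen-nitrogen bond forms, a hydrogen-nitrogen bond breaks, a carbon-nitrogen single bond becomes a double bond, a carbon-carbon double bond becomes a single bond and a carbon-nitrogen double bond becomes a single bond; the members are steps that start from two molecules, all from a public data set and recomputed here. The sorting looks at the changing bonds and at which of them share an atom, at nothing beyond in the molecules; the members hold up to 10 non-hydrogen atoms. The first molecule, `C/[CH:4]=[CH:9]\[NH2:3]`, is an enamine with a three-carbon chain: C4 and C9 share the double bond, C4 bears a methyl group and one hydrogen, and C9 bears one hydrogen and the amino nitrogen N3, which carries H3 and a second hydrogen. The second molecule, `N/[N:1]=[CH:5]\O`, has its double bond between N1 and C5; N1 bears an amino group, and C5 bears a hydroxyl group and one hydrogen. The new carbon-carbon bond joins the two molecules, and the new bond to H3 places that hydrogen on the nitrogen of the second molecule. C9-C4 drops to a single bond, N3-C9 rises to a double bond and C5-N1 drops to a single bond. At the saddle point the reacting atoms N1, C5, C4, C9, N3 and H3 form a ring of six atoms. In the product, `[H]/[N:3]=[CH:9]/[CH:4](C)[CH:5](O)[NH:1]N`, C4 carries the methyl group, one hydrogen, C9 and C5; C5 carries the hydroxyl group, one hydrogen and N1; N1 carries the former H3 and the amino group; and N3 is an imine nitrogen with one hydrogen. Both barriers are electronic energies in the gas phase, counted from the separated molecules, on geometries from B3LYP-D3(BJ)/def2-SVP. The barrier of this step: 27.7 kcal/mol at B3LYP/def2-SVP; 20.7 kcal/mol at B3LYP-D3(BJ)/def2-SVP; the move, -7.0 kcal/mol. The 34 steps of its class computed alike show -7.0 kcal/mol in the median for that change, eight of ten between -7.8 kcal/mol and -5.3 kcal/mol: this step lies inside that span. What carries over to a next step computed alike is the barrier at B3LYP/def2-SVP plus the class's median, with an allowance of 1.7 kcal/mol, as an estimate of the barrier at B3LYP-D3(BJ)/def2-SVP: in the class itself that held for eight of ten or more of the steps. Taken as it is, this step's barrier at B3LYP/def2-SVP misses the one at B3LYP-D3(BJ)/def2-SVP by 7.0 kcal/mol; once the median is added the distance is 0.0 kcal/mol (the sum: 20.7 kcal/mol): within the allowance. This step is one of the 34 steps counted.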